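I start with what is drawn. One molecule is `CC[C:5]#[N+:8][CH2-:3]`. The other is `CCC/[CH:6]=[CH:7]/C`. Look at the chain C5, N8, C3. C5 carries an ethyl group. C3 is a bare methylene with the formal negative charge, and N8 holds the formal positive charge. Now the alkene. C6 carries a propyl group. C7 carries a methyl group. Each of the two also has one hydrogen.

Both ends of the chain must bond to the alkene carbons. Two new carbon-carbon bonds form, and a five-membered ring closes. There are two ways to pair the ends, and I write them out. Path 1 joins C5 to C7 and C3 to C6, and its product is `CCC[C@H:6]1[CH2:3][N:8]=[C:5](CC)[C@@H:7]1C`. Path 2 joins C5 to C6 and C3 to C7, and its product is `CCC[C@@H:6]1[C:5](CC)=[N:8][CH2:3][C@H:7]1C`. On either path, C6-C7 drops to a single bond, and C5-N8 drops to a double bond. In the product of path 1, the propyl-bearing carbon sits next to the ring methylene. In the product of path 2, it sits next to the ethyl-bearing carbon.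

What would one make of this from the structures alone? The forecaster reasoned that electronic effects would separate the two alkene carbons by very little. It reasoned that the size of the groups on the forming bonds should decide the matter. On path 1 the small methylene end would take the propyl-bearing carbon. The ethyl-bearing end would then meet the methyl-bearing carbon. On path 2 the ethyl and propyl groups would share one forming bond, and that should carry a penalty. The forecaster expected that path 1 would have the lower barrier.

The level is ωB97M-V/def2-TZVP//B3LYP-D3(BJ)/def2-SVP in the gas phase, the energies are given in electronic energy and a barrier is counted from the separated molecules, unless something else is named. As to the two barriers, the blind forecast that path 1 would have the lower barrier does not hold: the barrier in electronic energy above the separated molecules at ωB97M-V/def2-TZVP//B3LYP-D3(BJ)/def2-SVP in the gas phase on path 1, 8.6 kcal/mol, and that on path 2, 8.6 kcal/mol, are about the same.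

I take that and open the saddle points. Take path 1, with the pair C5-C7 and C3-C6. In the computed structure, C5-C7 at the transition state of path 1, 2.42 Å, is shorter than C3-C6, 2.50 Å. Now path 2, with the pair C5-C6 and C3-C7. Here the calculation finds that C3-C7 at the transition state of path 2, 2.50 Å, is longer than C5-C6, 2.41 Å.

I set the two barriers next to each other. The barrier in electronic energy above the separated molecules at ωB97M-V/def2-TZVP//B3LYP-D3(BJ)/def2-SVP in the gas phase of path 2 and that of path 1 lie 0.0 kcal/mol apart, which counts as about the same. Path 1 and path 2 lie too close to name a winner.

Next question: how far have the new bonds come? Charges are IAO charges and bond orders are Wiberg bond orders in the IAO basis, at B3LYP-D3(BJ)/def2-SVP. The transition state is early in both paths. I check each pair of bonds in turn. C3-C6 and C5-C7 are about equally far along at the transition state of path 1. C5-C6 and C3-C7 are about equally far along at the transition state of path 2.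

I move on to the alkene carbons at the saddle points. Path 1 has a charge of -0.14 e on C7 at the transition state of path 1 and a charge of -0.17 e on C6. Path 2 has a charge of -0.15 e on C6 at the transition state of path 2 and a charge of -0.16 e on C7. Now the carbons from the other molecule. The two paths are about the same in the charge on C5 and the charge on C3, all at the transition state.

I go on to the two products. The reaction energy in electronic energy between the separate, relaxed molecules of the two sides at ωB97M-V/def2-TZVP//B3LYP-D3(BJ)/def2-SVP in the gas phase on path 1, -76.8 kcal/mol, and that on path 2, -76.9 kcal/mol, are about the same.

One more pair of barriers remains. The barrier in electronic energy above the separated molecules at B3LYP-D3(BJ)/def2-SVP in the gas phase on path 1, 5.8 kcal/mol, and that on path 2, 5.8 kcal/mol, are about the same.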